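`O=[C:4]=[CH:2]Cl.CC(C)OC[CH:1]=[O:7]`

C2-C1 and C4-O7 are the two bonds to look for in this drawing: `O=[C:4]=[CH:2]Cl.CC(C)OC[CH:1]=[O:7]>>CC(C)OC[C@H:1]1[C@@H:2](Cl)[C:4](=O)[O:7]1`. As drawn, from left to right, this step is a [2+2] cycloaddition of a ketene with a carbonyl compound to a beta-lactone.

The ketene is `O=[C:4]=[CH:2]Cl`. C4 stands in the middle of its cumulated double bonds, with one double bond to an unlabelled oxygen and the other to C2. C2 bears one chlorine and one hydrogen. The carbonyl compound is `CC(C)OC[CH:1]=[O:7]`, an aldehyde. C1 is double-bonded to O7, bears one hydrogen and is joined to a methylene group. That methylene group carries an ether oxygen, and the ether oxygen carries an isopropyl group.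

Two bonds form between the molecules. C2-C1 forms between the chlorine-bearing carbon of the ketene and the aldehyde carbon. C4-O7 forms between the middle carbon of the ketene and the aldehyde oxygen. Two double bonds change as well: C2-C4 drops to a single bond, and C1-O7 drops to a single bond. Neither of these two connections breaks, and the unlabelled oxygen on C4 and the ether side chain have no bond that changes.

The product is `CC(C)OC[C@H:1]1[C@@H:2](Cl)[C:4](=O)[O:7]1`. What is new in it is a four-membered ring of C1, C2, C4 and O7. C4 is now a lactone carbonyl carbon, bonded to C2 and O7. C2 bears chlorine and hydrogen and is bonded to C1. C1 bears hydrogen and the ether side chain. C1 and C2 are both drawn as stereocentres.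

Electronic energies in the gas phase, barriers from the separated molecules; both levels on geometries from B3LYP-D3(BJ)/def2-SVP. +4.2 kcal/mol: by so much this step's barrier moves from B3LYP-D3(BJ)/def2-SVP, 17.1 kcal/mol, to B3LYP-D3(BJ)/def2-TZVP, 21.3 kcal/mol. Of its class 357 steps are computed alike: for them that move has a median of +3.0 kcal/mol, and eight of ten lie between +2.2 kcal/mol and +4.1 kcal/mol: this step lies over the upper end of that span. For a next step of this class computed alike: add the class's median to the barrier at B3LYP-D3(BJ)/def2-SVP and allow for 1.1 kcal/mol: so near the sum came to the barrier at B3LYP-D3(BJ)/def2-TZVP in eight of ten or more of these steps. Held against this step: the sum, 20.1 kcal/mol, lies 1.2 kcal/mol from the barrier at B3LYP-D3(BJ)/def2-TZVP, 21.3 kcal/mol: outside the allowance.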